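I start with the ring as drawn, `C[CH:7]1[C-:3]=[N+:9]=[C:6](O)[CH:5]1C`. It has five members: C7, C3, N9, C6 and C5. C7 bears a methyl group and a hydrogen. C5 bears the same pair. C6 carries a hydroxyl group. C3 holds the formal negative charge and N9 the formal positive one. The two sit side by side in the ring.

Now the product, `C[CH:7]=[C:3]=[N:9]/[C:6](O)=[CH:5]\C`. It is an open chain. Only one ring bond is missing there: C5-C7 breaks. The two carbons that bear the methyl groups part company. What follows in the drawing? C7-C3 rises to a double bond. C6-C5 rises to a double bond. C6-N9 drops to a single bond. The formal charges on C3 and N9 are gone in the product. The hydroxyl group stays on C6 throughout.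

At the saddle point the reacting atoms form a ring of five atoms. I commit to that reading of the step and move on to its cost.

Before any energy I fix the convention: the level is B3LYP-D3(BJ)/def2-SVP in the gas phase and the energies are given in electronic energy, unless something else is named; a barrier is counted from the minimum at the reactant end of the path.

How high is the climb, and where does the chain end up against the ring? For the climb the calculation gives a 24.2 kcal/mol barrier in electronic energy above the minimum at the reactant end of the path at B3LYP-D3(BJ)/def2-SVP in the gas phase. For the whole step it gives a -25.4 kcal/mol reaction energy in electronic energy between the minima at the two ends of the path at B3LYP-D3(BJ)/def2-SVP in the gas phase.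

How much does the barrier move when the level changes? I begin with the dispersion term alone: at B3LYP-D3(BJ)/def2-SVP, in electronic energy, the D3(BJ) dispersion term moves the barrier, counted from the minimum at the reactant end of the path, by 1.0 kcal/mol, which counts as about the same. The calculation then gives a 25.2 kcal/mol barrier in electronic energy above the minimum at the reactant end of the path at B3LYP/def2-SVP//B3LYP-D3(BJ)/def2-SVP in the gas phase. Beside it stands a -27.1 kcal/mol reaction energy in electronic energy between the minima at the two ends of the path at B3LYP/def2-SVP//B3LYP-D3(BJ)/def2-SVP in the gas phase.

Next level. Set against B3LYP-D3(BJ)/def2-SVP, M06-2X/def2-TZVP//B3LYP-D3(BJ)/def2-SVP raises the barrier, counted from the minimum at the reactant end of the path, by 5.8 kcal/mol, both in electronic energy in the gas phase. The calculation puts it at a 30.0 kcal/mol barrier in electronic energy above the minimum at the reactant end of the path at M06-2X/def2-TZVP//B3LYP-D3(BJ)/def2-SVP in the gas phase. With it comes a -23.6 kcal/mol reaction energy in electronic energy between the minima at the two ends of the path at M06-2X/def2-TZVP//B3LYP-D3(BJ)/def2-SVP in the gas phase.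

One level remains. Set against B3LYP-D3(BJ)/def2-SVP, ωB97M-V/def2-TZVP//B3LYP-D3(BJ)/def2-SVP raises the barrier, counted from the minimum at the reactant end of the path, by 7.6 kcal/mol, both in electronic energy in the gas phase. The calculation gives a 31.8 kcal/mol barrier in electronic energy above the minimum at the reactant end of the path at ωB97M-V/def2-TZVP//B3LYP-D3(BJ)/def2-SVP in the gas phase. For the step from end to end it gives a -17.6 kcal/mol reaction energy in electronic energy between the minima at the two ends of the path at ωB97M-V/def2-TZVP//B3LYP-D3(BJ)/def2-SVP in the gas phase.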